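What can be said about the barrier of a rearrangement before anything is computed for the molecule itself? The place to begin is the drawing.

The reactant is `C/[C:9](=[N:6]\O)[C:5](O)(O)[OH:8]`, an open chain. C9 carries a methyl group and a double bond to N6, and N6 bears a hydroxyl group. C9 is also joined to C5, which holds three hydroxyl groups, one of them through O8. The product is `C[C:9]1([OH:8])[N:6](O)[C:5]1(O)O`, where C9, N6 and C5 make a ring of three atoms.

Which bonds must change to get from one drawing to the other? C5-N6 forms and closes the ring. C9-O8 forms, while C5-O8 breaks, so the hydroxyl group on O8 moves from C5 to the neighbouring carbon. C9-N6 drops to a single bond. The four reacting atoms C5, N6, C9 and O8 form a ring of four atoms at the transition state.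

How high is the climb for this molecule? A convention comes before the number: energies are given in electronic energy at ωB97M-V/def2-TZVP//B3LYP-D3(BJ)/def2-SVP in the gas phase, unless something else is named, and a barrier is counted from the minimum at the reactant end of the path. For this rearrangement the calculation finds a barrier of 68.1 kcal/mol in electronic energy above the minimum at the reactant end of the path at ωB97M-V/def2-TZVP//B3LYP-D3(BJ)/def2-SVP in the gas phase. Between the two ends of the path lies a reaction energy of 23.0 kcal/mol in electronic energy between the minima at the two ends of the path at ωB97M-V/def2-TZVP//B3LYP-D3(BJ)/def2-SVP in the gas phase.

What was there to lean on without that calculation? A collection of related reactions, and it has to be said what makes them one collection.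

The class is defined by the bonds that form, break and change their bond order (C5-N6 and C9-O8 form, C5-O8 breaks, and C9-N6 changes its bond order), by one reactant molecule and by the RGD1 data set, computed anew at B3LYP-D3(BJ)/def2-SVP; nothing else is shared by rule. The numbers of the class are counted over 47 of the reactions of this class from the RGD1 data set that we have computed anew, each with a path of our own that joins its two ends.

Where do the barriers of that collection lie? Its anchor is a median barrier of the class of 63.2 kcal/mol in electronic energy above the minimum at the reactant end of the path. Toward the bottom of the spread stands a 10th-percentile barrier of the class of 49.1 kcal/mol.

What does the card say for the present molecule when that molecule is kept out of the count? Here the class card's estimate of 62.8 kcal/mol for the barrier in electronic energy above the minimum at the reactant end of the path at ωB97M-V/def2-TZVP//B3LYP-D3(BJ)/def2-SVP in the gas phase, made without this reaction, came out 5.3 kcal/mol too low. How far does such a card miss over its own reactions? The count gives a mean absolute error of 12.3 kcal/mol for the card's own estimate of the barrier in electronic energy (the median of the other members), each member left out in turn.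

Can the same card say something about the geometry of the saddle point? The class has a median C5-O8 length of 2.18 Å at the transition states of the class, a 90th-percentile C5-O8 length of 2.28 Å and a 90th-percentile C5-N6 length of 2.41 Å. For the new bond to oxygen it has a 10th-percentile C9-O8 length of 1.59 Å.

How do the card's lengths for this reaction stand against its own saddle point? The optimised structure has lengths of 2.26 Å for C5-N6 and 1.68 Å for C9-O8 and 2.26 Å for C5-O8 at the transition state. For the ring-closing bond, the class card's estimate of 2.18 Å for C5-N6 at the transition state, made without this reaction, came out 0.08 Å too short. For the bond that takes up the hydroxyl group, the class card's estimate of 1.72 Å for C9-O8 at the transition state, made without this reaction, came out 0.04 Å too long. For the bond that gives it up, the class card's estimate of 2.17 Å for C5-O8 at the transition state, made without this reaction, came out 0.09 Å too short.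

O8 sits between two carbons at the saddle point; to which is it closer? In the computed geometry, C9-O8 at the transition state, 1.68 Å, is shorter than C5-O8, 2.26 Å.

How far has each of the three bonds come? One definition is needed: by bond order is meant the Wiberg bond order in the IAO basis, at B3LYP-D3(BJ)/def2-SVP. On that scale, at the transition state, C5-O8 is further along than C9-O8, and C9-O8 is further along than C5-N6 at the transition state.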